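Cyclopropyl member: `C1CC1[N+:4](=[CH2:9])[O-:3].N#CC[C:6]#[CH:7]>>N#CC[C:6]1=[CH:7][O:3][N:4](C2CC2)[CH2:9]1`

Phenyl member: `c1ccc([N+:4](=[CH2:9])[O-:3])cc1.N#CC[C:6]#[CH:7]>>N#CC[C:6]1=[CH:7][O:3][N:4](c2ccccc2)[CH2:9]1`

The two reactions drawn here belong to one class: read from left to right, each is a 1,3-dipolar cycloaddition of a nitrone to an alkyne.

One change separates the two: the group on N4 is a cyclopropyl ring in the cyclopropyl member and a phenyl ring in the phenyl member, and everything else is drawn alike. Each nitrone is a three-atom unit: methylene carbon C9 double-bonded to N4, and N4 singly bonded to O3, with a formal positive charge on N4 and a formal negative charge on O3. The partner is the same terminal alkyne in both members: C6 carries a cyanomethyl group, C7 carries a hydrogen, and C6-C7 is drawn as a triple bond. Two bonds form in each reaction: C9-C6 and O3-C7. No bond breaks as drawn. C9-N4 drops to a single bond, and C6-C7 is drawn double in the products. Worth keeping straight where the varied group sits: N4 takes no new bond itself, but it stands directly next to C9 and O3, which each take one, and it is one end of C9-N4. Each product is a neutral five-membered ring running O3, N4, C9, C6, C7, with the varied group still on N4.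

The energies in both media rest on the geometries optimised in the gas phase; the numbers compared are electronic energies at B3LYP-D3(BJ)/def2-SVP; the zero of both barriers is the separated molecules; at 1.0 kcal/mol or less a gap counts as too close to call. In the gas phase the calculation gives 7.5 kcal/mol for the cyclopropyl member and 3.8 kcal/mol for the phenyl member; the gap is 3.7 kcal/mol, and the lower barrier is the phenyl member's. In a conductor-like polarizable continuum model of toluene one finds a barrier of 9.6 kcal/mol for the cyclopropyl member and of 5.9 kcal/mol for the phenyl member: the phenyl member has the lower barrier, by 3.7 kcal/mol. The change from the gas phase to the conductor-like model of toluene moves the cyclopropyl member's barrier by +2.1 kcal/mol and the phenyl member's by +2.1 kcal/mol; the gap, the phenyl member's barrier less the cyclopropyl member's, stays at -3.7 kcal/mol: unchanged to the tenth. Taking the counted pairs of the class together, 334 pairs of 339 reactions, a barrier's move has a median size of 2.2 kcal/mol, a gap's move one of 0.2 kcal/mol, and eight of ten gaps move by no more than 0.5 kcal/mol; where the gap is called in the gas phase, in 224 pairs, the order holds in the conductor-like model of toluene in 210, turns in none and is too close to call in 14; the count takes in this pair too. Where a further pair of the class comes in, take the gap in the gas phase as the estimate of the gap in the conductor-like model of toluene, usually to within 0.5 kcal/mol; a single barrier is another matter: its median move, 2.2 kcal/mol, is at least twice the gap's, 0.2 kcal/mol; these numbers are on the change of medium alone, not on how true the continuum model is. With 0.0 kcal/mol, the move of this pair's gap lies within the allowance of 0.5 kcal/mol; the order of the two holds, with the phenyl member the lower in the gas phase as in the conductor-like model of toluene.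

How often such an estimate holds was counted on some computed cases of the class; for further cases it may hold less often.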